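`c1c2nc([C:5](=[CH2:4])c3cnc4c(c3)cccc4)nc(c2ccc1)O.C[C:6](C)C`

Student: What does it take for the tert-butyl radical to add to this substrate?

Tutor: How close must C4 and C6 come at the saddle point, and how high is the barrier there? Let us read the drawing together: `c1c2nc([C:5](=[CH2:4])c3cnc4c(c3)cccc4)nc(c2ccc1)O.C[C:6](C)C>>c1cccc2c1ncc([C:5]([CH2:4][C:6](C)(C)C)c1nc3ccccc3c(O)n1)c2`

As drawn, the step is an addition of a carbon radical to the methylene carbon of a vinyl arene.

Now look at the atoms. In the substrate, C4 is the methylene carbon, carrying two hydrogens and doubly bonded to C5. C5 carries a quinoline ring and a hydroxyquinazoline ring. In the tert-butyl radical, the radical centre is C6, which carries three methyl groups. In the product, C6 is bonded to C4, and the radical centre is C5, bonded to both rings.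

One bond forms: C4-C6 is the new bond. Nothing breaks, and C4-C5 becomes a single bond.

So there are two lengths to ask about. How far apart are C4 and C6 in the transition state? And how long is C4-C5 in that same picture?

The computed structure has C4-C6 at 2.41 Å at the transition state, beside C4-C5 measuring 1.35 Å in the transition state. Set next to these are C4-C5 at 1.33 Å at the reactant end of the path and C4-C5 at 1.50 Å at the end of the path. The new bond itself comes to C4-C6 at 1.56 Å at the path's end.

How high is the climb, then? For the energies, gas-phase free energy (298 K and 1 atm, low modes after Grimme) is meant, measured from the partners' complex. OrbMol v2 (a neural network potential) gave both energies and geometries.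

For this addition the computation gives a 3.0 kcal/mol barrier. Just one starting arrangement and conformer of the partners was followed.

And where does the step finish? It comes out with a reaction energy of -26.2 kcal/mol, from one end of the path to the other. The potential was built to copy ωB97M-V/def2-TZVPD.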